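`c1(O)c(C(=O)N(c2c(cc(c[c:5]2)Cl)N)C[CH:2]=[CH2:3])ccc2c1cccc2`

The bonds to account for are C2-C5 and C3-C2, in the reaction `c1(O)c(C(=O)N(c2c(cc(c[c:5]2)Cl)N)C[CH:2]=[CH2:3])ccc2c1cccc2>>c1cc(C(N2C[C@H:2]([c:5]3cc(cc(c23)N)Cl)[CH2:3])=O)c(O)c2ccccc21`. C2-C5 is the new bond. C3-C2 becomes single. The drawing shows a closure of a five-membered ring by an aryl radical onto an allyl group. In the reactant as drawn, C5 is the ring carbon that carries the unpaired electron. One of its ring neighbours bears the amide nitrogen. That nitrogen holds the allyl group, whose methylene link runs to C2, and also a carbonyl group joined to a hydroxynaphthalene ring. C3 is the terminal methylene of the allyl group. In the product, C3 carries the unpaired electron and C2 is a ring member. The amino group stands on the ring carbon next to the one bearing the amide nitrogen, and the chlorine stands on the carbon beyond the other neighbour of C5. Neither group is bonded to a reacting atom. How close are C2 and C5 at the saddle, and how far has C3-C2 stretched there? The transition state has C2-C5 of length 2.28 Å in the transition structure, set beside C2-C5 at 1.52 Å at the path's end. For the second bond, the reactant has a C3-C2 separation of 1.32 Å at the path's start, the transition state a C3-C2 distance of 1.35 Å at the saddle and the product a C3-C2 distance of 1.48 Å at the product end of the path. How high does the barrier lie, and where does the step finish? For the energies, gas-phase electronic energy is meant, measured from the minimum on the reactant side. OrbMol v2 (a neural network potential) gave both geometries and energies. This step has a barrier of 3.7 kcal/mol. Its balance is a -32.6 kcal/mol reaction energy, from the first minimum to the last. The path was traced from a single initial conformer. The potential imitates ωB97M-V with def2-TZVPD.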